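`CC(=O)c1ccc([C@H:4]2[CH:7]=[CH:2][CH2:9][O:6][S@@:1]2=O)cc1`

The bonds at stake are C4-S1 and C9-O6, the two that have to break in `CC(=O)c1ccc([C@H:4]2[CH:7]=[CH:2][CH2:9][O:6][S@@:1]2=O)cc1>>CC(=O)c1ccc(/[CH:4]=[CH:7]\[CH:2]=[CH2:9])cc1.O=[S:1]=[O:6]`. The step drawn here, read from left to right, is a retro-hetero-Diels-Alder loss of sulfur dioxide from a sultine to a diene.

The sultine `CC(=O)c1ccc([C@H:4]2[CH:7]=[CH:2][CH2:9][O:6][S@@:1]2=O)cc1` is a six-membered ring, running C4, C7, C2, C9, O6, S1 and back to C4. S1 is bonded to C4 and to the ring oxygen O6, and it carries one further oxygen outside the ring. C4 bears one hydrogen and an aryl ring, a benzene ring with an acetyl group in the para position. C4 and S1 are both drawn with a defined configuration. C7 and C2 are the two alkene carbons of the ring, each with one hydrogen, and C9 is a methylene carbon between C2 and O6. None of the bonds of the acetyl group changes.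

C4-S1 breaks, which detaches the sulfur from the carbon that bears the aryl ring, and C9-O6 breaks, which detaches the ring oxygen from the methylene carbon. No pair of atoms that stands apart in the reactant becomes bonded. The other changes are changes of bond order: C4-C7 rises to a double bond, C2-C9 rises to a double bond, C7-C2 drops to a single bond, and O6-S1 rises to a double bond.

The diene `[CH2:9]=[CH:2]/[CH:7]=[CH:4]\c1ccc(C(C)=O)cc1` is open-chain, with the aryl ring on C4, a cis C4-C7 double bond and a terminal methylene at C9. S1 leaves with both its oxygens as `O=S=O`, and neither stereocentre remains.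

On geometries from B3LYP-D3(BJ)/def2-SVP throughout: electronic energies in the gas phase, with barriers from the reactant at its lowest located minimum. The transition state computed for this step is the endo one. At B3LYP-D3(BJ)/def2-SVP this step's barrier is 22.3 kcal/mol, at ωB97M-V/def2-TZVP 28.5 kcal/mol: a move by +6.2 kcal/mol. Eight of ten of the 82 steps of its class computed alike show a move between +3.5 kcal/mol and +8.0 kcal/mol, with a median of +5.3 kcal/mol: this step lies inside that span. Add the class's median to a barrier at B3LYP-D3(BJ)/def2-SVP: in eight of ten or more of these steps the sum lay within 2.7 kcal/mol of the barrier at ωB97M-V/def2-TZVP; on a next step of the class allow for as much. This step's own sum, 27.6 kcal/mol, misses its barrier at ωB97M-V/def2-TZVP by 0.9 kcal/mol: within the allowance; taken as it is, the barrier at B3LYP-D3(BJ)/def2-SVP misses that at ωB97M-V/def2-TZVP by 6.2 kcal/mol; this step is itself among the 82 steps counted.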